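`C=[C:4]1OC(C)(O)[CH:6]([OH:8])[O:5]1`

The bonds to be made and broken at C4, C6, O5 and O8 are read off the drawn reaction, `C=[C:4]1OC(C)(O)[CH:6]([OH:8])[O:5]1>>C=[C:4](OC(C)(O)[CH:6]=[O:5])[OH:8]`. What changes in this step is this: a carbon-oxygen bond forms, two carbon-oxygen bonds break and a carbon-oxygen single bond becomes a double bond; the class of this step holds steps that start from one molecule, taken from two public data sets and computed anew, that share one pattern of such changes with it. Membership goes by the changing bonds and by which of them share an atom, not by what else the molecule bears; the largest member has 10 non-hydrogen atoms. The reactant is a five-membered ring made up of C4, O5, C6, a quaternary carbon and a second ring oxygen. C4 bears an exocyclic methylene group and is bonded to both ring oxygens. C6 bears one hydrogen and the hydroxyl oxygen O8, and it is bonded to O5 and to the quaternary carbon, which carries a methyl group and a hydroxyl group. The new bond C4-O8 forms. C4-O5 breaks, which opens the ring. C6-O8 breaks, and C6-O5 rises to a double bond. At the saddle point the reacting atoms C4, O5, C6 and O8 form a ring of four atoms. The product is an open chain: C4 now bears the hydroxyl group of O8 beside its methylene group, and C6 is the carbon of an aldehyde group with O5 as its carbonyl oxygen. The two barriers are taken from the minimum at the reactant end of the path; one level serves throughout, B3LYP-D3(BJ)/def2-SVP in the gas phase, for geometries and harmonic frequencies too; in this class one molecule passes through the saddle point. Vibrations keep half a quantum each even at absolute zero: the zero-point energy; its change on the way to the saddle point goes into the barrier. This step's barrier is 79.6 kcal/mol in electronic energy and 76.7 kcal/mol with zero-point energy: a correction of -2.9 kcal/mol. Among 110 steps of this class the correction runs from -3.4 kcal/mol to -1.6 kcal/mol in four cases of five, with -2.7 kcal/mol as its median; the step told here lies inside that range. On a further step of the class take 2.7 kcal/mol off the electronic barrier and keep a margin of 1.1 kcal/mol: that held in at least four of five counted steps. What the median correction gives here, 76.9 kcal/mol, misses the computed 76.7 kcal/mol by 0.2 kcal/mol: inside the margin.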